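Begin with what the forecaster could see and what it could not: the structures, the bonds that change, the level and the medium, and no number of the calculation. You have the same drawing in front of you: `CC1(Oc2c(c(cc([CH:2]=[O:7])c2)Oc2ccccc2)C1)C.[OH:9][C:10](=O)[C@@H]1CCC[N:8]1[C:6]1=[CH:3]COCC1>>O1C(C)(C)Cc2c1cc([C@H:2]([C@@H:3]1/[C:6](=[N+:8]3\[C@H]([C:10]([O-:9])=O)CCC3)CCOC1)[OH:7])cc2Oc1ccccc1`. As drawn, the step is an addition of a proline enamine to an aldehyde.

What changes as drawn? C2-C3 forms, O7-H9 forms, and H9-O9 breaks. C6-C3 falls to a single bond, N8-C6 rises to a double bond, and C2-O7 becomes a single bond. The product carries a formal positive charge on N8 and a formal negative charge on O9.

What would you reason from that alone? Take the acid first. The forecaster reasoned that in the gas phase the carbonyl could accept little charge without help from the proton. So H9-O9 should be greatly stretched at the transition state.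

Now the forming bond. The forecaster judged the aldehyde a moderate electrophile because conjugation with the ring would cost energy once C2 pyramidalized. It reasoned that the ring oxygen of the enamine would withdraw a little electron density from C3. Both points should push the saddle point somewhat later, with a fairly short C2-C3.

And the barrier? The forecaster assumed that a weak contact from the acid to the carbonyl oxygen would remain at the transition state. It thought that little entropy would be lost, so the barrier should be mainly electronic and tempered by the acid's help.

Now turn to the calculation. The source of both geometries and energies is a neural network potential named OrbMol v2. Barriers start from the two partners' complex, as gas-phase free energy (low modes treated after Grimme, 298 K, 1 atm).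

How high is the climb? The step needs a barrier of 20.0 kcal/mol. The blind guess of 16.0 kcal/mol for the barrier was 4.0 kcal/mol too low. For the step as a whole, the computation shows a reaction energy of 6.9 kcal/mol from the first minimum to the last. The start is one located arrangement of the partners, in one conformer, which need not be the lowest.

What about the forming bond? The computed structure has a C2-C3 distance of 1.95 Å in the transition state. The guess of 1.95 Å for C2-C3 was right to the printed digit. The bond orders are Wiberg's, taken from GFN2-xTB. For this bond you find a C2-C3 bond order of 0.44 at the saddle point, and the product has C2-C3 at 1.58 Å at the end of the path.

Look next at the enamine, where the computation returns a C6-C3 bond order of 1.31 in the transition state and an N8-C6 bond order of 1.40. The aldehyde group shows a C2-O7 bond order of 1.38.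

Then the proton. Its new partner appears with an O7-H9 bond order of 0.25 and O7-H9 at 1.35 Å at the transition state, and the product has an O7-H9 distance of 0.99 Å at the end of the path.

And the acid bond? The carboxyl group shows an O9-C10 bond order of 1.27 in the transition structure, and the bond to the proton has an H9-O9 bond order of 0.57. The computation yields H9-O9 measuring 0.98 Å at the reactant end of the path and H9-O9 at 1.09 Å in the transition structure. The guess of 1.25 Å for H9-O9 proved 0.16 Å too long. The potential mimics ωB97M-V in def2-TZVPD. The energy of the saddle point was lowered by three tenths of a kcal/mol, to match DFT on similar steps.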